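As drawn in `C[C@H:8]1[CH:7]=[C:2](c2cccc(Cl)c2)[CH2:6][N:1]=[N:9]1>>C/[CH:8]=[CH:7]\[C:2](c1cccc(Cl)c1)=[CH2:6].[N:1]#[N:9]`, C8 carries a methyl group and one hydrogen and is a defined stereocentre, C6 is a methylene carbon, and C2, next to C6, carries the meta-chlorophenyl group. The step drawn here, read from left to right, is a retro-Diels-Alder loss of dinitrogen from a 3,6-dihydropyridazine to a diene. The reactant is a six-membered ring of four carbons and two nitrogens, with one double bond between C7 and C2 and another between N1 and N9. Two molecules stand on the product side: the open-chain diene `[CH2:6]=[C:2](/[CH:7]=[CH:8]\C)c1cccc(Cl)c1` and dinitrogen `[N:1]#[N:9]`. Two bonds break, C8-N9 and C6-N1. With both gone, N1 and N9 are bonded to each other alone, and N1-N9 rises to a triple bond. C8-C7 rises to a double bond, C2-C6 rises to a double bond, and C7-C2 drops to a single bond. No bond forms between two atoms that were unbonded in the reactant. In the diene, C6 is the terminal methylene carbon, and the methyl group on C8 stands cis to C2 across C8-C7, as drawn. The stereocentre at C8 is gone. Both reaction energies are taken between the separate, relaxed molecules of the two sides, the reactant side's energy being taken off the product side's; a single level serves throughout, B3LYP-D3(BJ)/def2-SVP in the gas phase, for geometries and harmonic frequencies too; in this class one molecule becomes two; each species counts as an ideal gas at 1 atm, 298.15 K. For this step the calculation gives a reaction energy of -28.5 kcal/mol in electronic energy and of -43.1 kcal/mol in free energy: its correction is -14.6 kcal/mol. By itself the entropy term is -12.4 kcal/mol: each of the two products has translation and rotation of its own, where the one reactant had a single share; the remaining -2.2 kcal/mol of the correction comes from zero-point energy and thermal enthalpy. Across all classes, over 8,144 computed steps in which one molecule becomes two (none larger than 24 non-hydrogen atoms), the median of the corrections is -15.1 kcal/mol and four in five fall between -17.1 kcal/mol and -13.3 kcal/mol; without a class to go by, the estimate is the electronic reaction energy less 15.1 kcal/mol, give or take 2.0 kcal/mol. That margin comes from the steps counted, most of which lose a small molecule, and does not hold for every class: many steps that split a molecule take off about 18 kcal/mol. For the 345 steps counted in this class alone the correction has a median of -14.8 kcal/mol and spans -15.4 kcal/mol to -14.1 kcal/mol in four cases of five; this step's own correction lies inside that range. To estimate the reaction energy in free energy of a further step of this class, take 14.8 kcal/mol off its electronic reaction energy and allow 0.7 kcal/mol (how far that range reaches from its median); such a margin covers the correction alone and says nothing of how accurate either reaction energy is. The coarser rule, worked on this step, gives -43.6 kcal/mol where the calculation has -43.1 kcal/mol: 0.5 kcal/mol apart, inside the coarser rule's margin of 2.0 kcal/mol. The class's rule on this step: -28.5 kcal/mol less 14.8 kcal/mol gives -43.3 kcal/mol, 0.2 kcal/mol from the computed -43.1 kcal/mol, inside the class's margin of 0.7 kcal/mol; here the class's rule comes nearer.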